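How high is the barrier for this step, and how close do the two reacting carbons stand at the saddle point?

Begin with what sits around the reacting atoms in `[O:8]=[CH:4]c1c(ccs1)-c1c(cccc1)C.CC1N(C)[C:3]SC=1C.CO>>Cc1c(s[c:3]([C@@H:4](c2c(ccs2)-c2c(cccc2)C)[O-:8])[n+]1C)C.CO`. C4 is the aldehyde carbon: it bears O8 through a double bond, carries one hydrogen, and sits on a thiophene ring at the carbon next to sulfur. The neighbouring ring carbon carries the tolyl group. The trimethylthiazolylidene is a five-membered ring. C3 lies between its sulfur and its nitrogen, and that nitrogen bears a methyl group. Methanol appears on both sides.

The step is an addition of an N-heterocyclic carbene to an aldehyde, with methanol beside the oxygen.

In the product, C4-C3 is a new bond and C4-O8 turns into a single bond. O8 bears a negative formal charge and the ring nitrogen a positive one.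

What would one foresee from this alone? The forecaster had the drawings, the bonds that change, the method and what was asked, but no number. It reasoned that separating charge in the gas phase would be costly. It expected the methanol and the contact between the oxygen and the cationic ring to offset this. The forecaster judged the carbene only moderately nucleophilic, which should keep the barrier from vanishing. The thiophene ring should slightly reduce the electrophilicity of the carbonyl group, and the tolyl group should add some hindrance. The forecaster also reasoned that charge would have to build substantially in the gas phase, so the forming bond should remain clearly longer than a finished single bond.

Now the transition state. GFN2-xTB supplied the Wiberg bond orders. The computed structure has C4-C3 of length 2.09 Å in the transition structure and a bond order of 0.34 for C4-C3. Beside them stands a bond order of 1.57 for C4-O8. The forecast of 2.05 Å for C4-C3 was 0.04 Å too short. The finished bond shows C4-C3 measuring 1.54 Å at the path's end.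

And how high does the barrier lie? Gas-phase electronic energy is meant, counted from the path's first minimum; at the start of the path the molecules form one complex. The origin of both energies and geometries is a neural network potential, OrbMol v2. The potential was trained to match ωB97M-V/def2-TZVPD. A small network taught on like steps at the potential's target DFT level adjusted the electronic energies and left the geometries unchanged. The computation shows a barrier that comes to 5.7 kcal/mol. The blind guess of 10.0 kcal/mol for the barrier lay 4.3 kcal/mol too high. A single arrangement and conformer of the partners was followed, and a lower one may exist.

Where does the step finish? The computed result is a reaction energy of -5.0 kcal/mol from start to end of the path, where the products remain together as one complex. A hydrogen bond that is not drawn joins a hydroxyl hydrogen of the methanol to O8 at all three points.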